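I start with what is drawn. The reactant is `[CH2:6]=[CH:4][CH2:2][O:9][c:7]1[cH:8][cH:12][cH:10][cH:1][c:11]1C(F)F`. O9 sits on ring carbon C7 and carries the allyl chain C2, C4, C6. Next to C7 is C11, and C11 bears the difluoromethyl group. The product is `[CH2:2]=[CH:4][CH2:6][C@:11]1(C(F)F)[CH:1]=[CH:10][CH:12]=[CH:8][C:7]1=[O:9]`. C11-C6 forms. O9-C2 breaks. C7-O9 rises to a double bond. The allyl double bond moves along the chain. C11 ends with four carbon neighbours and has no hydrogen to give away. Six atoms, O9, C7, C11, C6, C4 and C2, make the ring at the saddle point, and its shape is a chair.

Now the estimate, before any number. The forecaster reasoned that the benzene ring must give up its special stabilisation on the way to the saddle point, so the climb should be demanding. It thought the difluoromethyl group would pull electron density from C11 and make it a poorer partner for the new bond. The forecaster expected this group to push the barrier somewhat above that of the unsubstituted ether. For the energy of reaction, the forecaster argued that the product could not return to a phenol. It reasoned that the new carbonyl bond and the move of the allyl group from oxygen to carbon would offset what the ring gives up, so the step should end slightly below its start.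

I need a convention now: what follows is electronic energy at ωB97M-V/def2-TZVP on geometries from B3LYP-D3(BJ)/def2-SVP in the gas phase wherever nothing else is named, with each barrier counted from the reactant at its lowest located minimum. For this saddle point the calculation gives a 38.8 kcal/mol barrier in electronic energy above the reactant at its lowest located minimum at ωB97M-V/def2-TZVP//B3LYP-D3(BJ)/def2-SVP in the gas phase. On the height of the climb, the blind forecast of 32.0 kcal/mol for the barrier in electronic energy above the reactant at its lowest located minimum at ωB97M-V/def2-TZVP//B3LYP-D3(BJ)/def2-SVP in the gas phase lies 6.8 kcal/mol under the calculated value. The blind forecast of -5.0 kcal/mol for the reaction energy in electronic energy between the separate, relaxed molecules of the two sides at ωB97M-V/def2-TZVP//B3LYP-D3(BJ)/def2-SVP in the gas phase lies 13.6 kcal/mol under the calculated value.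

One saddle point, several ways to quote it. I add the zero-point term: going from electronic energy to electronic energy with zero-point energy at B3LYP-D3(BJ)/def2-SVP in the gas phase lowers the barrier, counted from the reactant at its lowest located minimum, by 1.5 kcal/mol. The enthalpy of activation is the heat content of the saddle point minus that of the reactant, thermal terms included. I commit to that step: going from electronic energy to enthalpy at B3LYP-D3(BJ)/def2-SVP in the gas phase lowers the barrier, counted from the reactant at its lowest located minimum, by 1.9 kcal/mol. Free energy comes next, and I find a 38.5 kcal/mol barrier in free energy (harmonic, 1 atm) above the reactant at its lowest located minimum at ωB97M-V/def2-TZVP//B3LYP-D3(BJ)/def2-SVP in the gas phase. Then I treat the low modes differently: going from electronic energy to free energy (low modes after Grimme, 1 atm) at B3LYP-D3(BJ)/def2-SVP in the gas phase moves the barrier, counted from the reactant at its lowest located minimum, by 0.9 kcal/mol, which counts as about the same. The standard state remains, and there I read a 37.9 kcal/mol barrier in free energy (low modes after Grimme, 1 M) above the reactant at its lowest located minimum at ωB97M-V/def2-TZVP//B3LYP-D3(BJ)/def2-SVP in the gas phase.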